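Start with what sits on the reacting atoms in `C[C@H:7](Oc1ccccc1)/[CH:5]=[CH:9]\[CH:2]=[CH2:6]`. C7 is a saturated carbon that bears a methyl group, a phenoxy group, the hydrogen H7 and the chain carbon C5. From C5 the chain runs through C9 and C2 to the methylene end C6, with double bonds drawn at C5-C9 and C2-C6, and the inner one is drawn cis. In the product `C/[C:7](Oc1ccccc1)=[CH:5]\[CH:9]=[CH:2]/[CH3:6]` the hydrogen stands on C6, which has become a methyl group. H7-C7 breaks and H7-C6 forms. C7-C5 rises to a double bond and C9-C2 rises to a double bond. C5-C9 drops to a single bond and C2-C6 drops to a single bond. The oxygen now stands on a doubly bonded carbon.

What would one make of this from the drawings alone? The forecaster pictured a hydrogen passed across the carbon chain in a single cyclic event. It reasoned that the cis double bond should bring C7 and C6 to the same side, so that the hydrogen could bridge them. The forecaster argued that the oxygen on C7 should weaken the bond to H7, and it thought that oxygen and methyl would support C7 as it turns trigonal. The barrier was therefore expected to come out below that of a chain without such groups. The forecaster reasoned that loss of the old bond and making of the new one would go along with each other, with neither bond leading. It thought that a hydrogen shared between two carbons should be close to symmetric, so it expected the saddle point in the middle of the path. The forecaster expected no intermediate and no plateau, so the path should run in one go.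

Now to the calculation, and two conventions before any number. For energies: energies are given in electronic energy at B3LYP-D3(BJ)/def2-SVP in the gas phase, unless something else is named, and a barrier is counted from the minimum at the reactant end of the path. For bonds: bond orders are Wiberg bond orders in the IAO basis.

On the way up, the thing to look at is where H7 stands between its two carbons. 24% into the stretch of the path in which the bonds change, the electronic energy at B3LYP-D3(BJ)/def2-SVP in the gas phase stands at 19.2 kcal/mol above the minimum at the reactant end of the path; H7-C6 is 1.81 Å long (bond order 0.10), H7-C7 is 1.13 Å long (0.81).

The next question is how high the top lies. The path's own level puts there a barrier in electronic energy above the minimum at the reactant end of the path at B3LYP-D3(BJ)/def2-SVP in the gas phase that comes to 30.8 kcal/mol. A single-point energy on the same geometry yields a barrier in electronic energy above the minimum at the reactant end of the path at ωB97M-V/def2-TZVP//B3LYP-D3(BJ)/def2-SVP in the gas phase that comes to 35.6 kcal/mol. On the height: the blind forecast of 29.0 kcal/mol for the barrier in electronic energy above the minimum at the reactant end of the path at B3LYP-D3(BJ)/def2-SVP in the gas phase came out 1.8 kcal/mol too low, which counts as a hit.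

Where on the path does that top stand? The transition state comes at 51% of the stretch of the path in which the bonds change. As for its position, the blind forecast that the transition state would be central holds: judged by how far the bond changes have come, the transition state is central.

How do the two bonds to H7 compare at that place? H7-C7 and H7-C6 are about equally far along at the transition state. The blind forecast that the two bonds would change together along the path is left without a verdict here.

On the far side of the top, look again at H7 and its two carbon partners. 74% into the stretch of the path in which the bonds change, the electronic energy at B3LYP-D3(BJ)/def2-SVP in the gas phase stands at 21.3 kcal/mol above the minimum at the reactant end of the path; H7-C6 is 1.14 Å long (bond order 0.82), H7-C7 is 1.80 Å long (0.12).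

That leaves the shape of the whole profile, where the blind forecast that the path would run in one stage holds: the path runs in one stage.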